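`C[C:3]1(C)[C:4](=O)[O:1][C@H:9]1c1ccccc1F`

Let us start at the board with what sits where. C3 carries two methyl groups and is bonded to the carbonyl carbon C4. C9 carries a hydrogen and a phenyl ring with a fluorine on the ring carbon next to the point of attachment. The four atoms C3, C4, O1 and C9 make up a four-membered ring.

We write the step down: `C[C:3]1(C)[C:4](=O)[O:1][C@H:9]1c1ccccc1F>>C[C:3](C)=[C:4]=O.Fc1ccccc1[CH:9]=[O:1]`. Reading the two sides, C3-C9 breaks, O1-C4 breaks, C3-C4 rises to a double bond and C9-O1 rises to a double bond. As drawn, from left to right, this step is a [2+2] cycloreversion of a beta-lactone to a ketene and a carbonyl compound.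

The saddle point of this step and the minima on both sides are optimised at B3LYP-D3(BJ)/def2-SVP, and every other level we look at is a single point on those geometries. Two questions stand on the board. How high is this saddle point above the reactant, and how far does that number differ from level to level? One convention for what comes next: barriers are counted from the reactant at its lowest located minimum; unless something else is named they are given in electronic energy, in the gas phase, at B3LYP-D3(BJ)/def2-SVP.

In the calculation, the saddle point comes out with a 53.0 kcal/mol barrier in electronic energy above the reactant at its lowest located minimum at B3LYP-D3(BJ)/def2-SVP in the gas phase. The next single point, in the same basis set, carries a 52.5 kcal/mol barrier in electronic energy above the reactant at its lowest located minimum at B3LYP/def2-SVP//B3LYP-D3(BJ)/def2-SVP in the gas phase. A change of basis set brings a 51.7 kcal/mol barrier in electronic energy above the reactant at its lowest located minimum at B3LYP/6-31G(d)//B3LYP-D3(BJ)/def2-SVP in the gas phase. The list then turns to other functionals, and the first of them yields a 59.5 kcal/mol barrier in electronic energy above the reactant at its lowest located minimum at PBE0-D3(BJ)/def2-SVP//B3LYP-D3(BJ)/def2-SVP in the gas phase. Next on the board stands a 64.6 kcal/mol barrier in electronic energy above the reactant at its lowest located minimum at ωB97X-D/def2-SVP//B3LYP-D3(BJ)/def2-SVP in the gas phase. The remaining single point, with a basis set of its own, returns a 59.7 kcal/mol barrier in electronic energy above the reactant at its lowest located minimum at M06-2X/6-311+G(d,p)//B3LYP-D3(BJ)/def2-SVP in the gas phase.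

Now the other end of the step, with the two product molecules apart from each other. We write down a reaction energy of 33.8 kcal/mol in electronic energy between the separate, relaxed molecules of the two sides at B3LYP-D3(BJ)/def2-SVP in the gas phase. Beside it stands a reaction energy of 26.3 kcal/mol in electronic energy between the separate, relaxed molecules of the two sides at B3LYP/def2-SVP//B3LYP-D3(BJ)/def2-SVP in the gas phase. Then comes a reaction energy of 26.4 kcal/mol in electronic energy between the separate, relaxed molecules of the two sides at B3LYP/6-31G(d)//B3LYP-D3(BJ)/def2-SVP in the gas phase. The next entry is a reaction energy of 41.9 kcal/mol in electronic energy between the separate, relaxed molecules of the two sides at PBE0-D3(BJ)/def2-SVP//B3LYP-D3(BJ)/def2-SVP in the gas phase. The board then carries a reaction energy of 40.2 kcal/mol in electronic energy between the separate, relaxed molecules of the two sides at ωB97X-D/def2-SVP//B3LYP-D3(BJ)/def2-SVP in the gas phase. The column ends with a reaction energy of 35.1 kcal/mol in electronic energy between the separate, relaxed molecules of the two sides at M06-2X/6-311+G(d,p)//B3LYP-D3(BJ)/def2-SVP in the gas phase.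

We return to the barrier and set each level against the geometry's own, in the order we took them. To begin with, in electronic energy in the gas phase, the change from B3LYP-D3(BJ)/def2-SVP to B3LYP/def2-SVP//B3LYP-D3(BJ)/def2-SVP moves the barrier, counted from the reactant at its lowest located minimum, by 0.5 kcal/mol, which counts as about the same. For the entry with the other basis set, in electronic energy in the gas phase, the change from B3LYP-D3(BJ)/def2-SVP to B3LYP/6-31G(d)//B3LYP-D3(BJ)/def2-SVP lowers the barrier, counted from the reactant at its lowest located minimum, by 1.3 kcal/mol (this shift includes the effect of dropping the dispersion correction). Third on the board, in electronic energy in the gas phase, the change from B3LYP-D3(BJ)/def2-SVP to PBE0-D3(BJ)/def2-SVP//B3LYP-D3(BJ)/def2-SVP raises the barrier, counted from the reactant at its lowest located minimum, by 6.5 kcal/mol. For the fourth entry, in electronic energy in the gas phase, the change from B3LYP-D3(BJ)/def2-SVP to ωB97X-D/def2-SVP//B3LYP-D3(BJ)/def2-SVP raises the barrier, counted from the reactant at its lowest located minimum, by 11.6 kcal/mol. And for the fifth, in electronic energy in the gas phase, the change from B3LYP-D3(BJ)/def2-SVP to M06-2X/6-311+G(d,p)//B3LYP-D3(BJ)/def2-SVP raises the barrier, counted from the reactant at its lowest located minimum, by 6.7 kcal/mol.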